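`O=[C:1]1[O:2][CH2:7][C@@:9]12CO2`

Two bonds have to go in this reaction: C7-C9 breaks and C1-O2 breaks. Nothing new has to be made between separate atoms. The whole labelled change is `O=[C:1]1[O:2][CH2:7][C@@:9]12CO2>>O=[C:1]=[C:9]1CO1.[O:2]=[CH2:7]`.

The starting material `O=[C:1]1[O:2][CH2:7][C@@:9]12CO2` is a four-membered lactone. Its ring runs from the carbonyl carbon C1 to the ring oxygen O2, on to the methylene carbon C7, then to C9 and back to C1. C9 is a spiro centre and also belongs to a three-membered ring with an oxygen in it. That small ring is carried over untouched into the product. Cutting the two bonds named above splits the lactone ring into two pieces. O2 and C7 leave as formaldehyde, `[O:2]=[CH2:7]`, where O2-C7 rises to a double bond. C1 and C9 stay with the carbonyl oxygen and the three-membered ring as `O=[C:1]=[C:9]1CO1`, where C1-C9 rises to a double bond. All four reacting atoms are the atoms of the lactone ring itself, so the transition state is a ring of four atoms.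

That leaves the questions a chemist wants answered. How high is the barrier for splitting this ring? Where on the way does the top lie? How far has each of the two breaking bonds stretched at a given point? Does anything stop on the way, or is it a single pass?

Some conventions are needed for reading what comes next: bond orders are Wiberg bond orders in the IAO basis and charges are IAO charges, and barriers are counted from the minimum at the reactant end of the path; unless something else is named they are given in electronic energy, in the gas phase, at B3LYP-D3(BJ)/def2-SVP.

Start near the reactant end and look at the two ring bonds that are to be cut. The calculation finds that at 23% of the stretch of the path in which the bonds change the electronic energy at B3LYP-D3(BJ)/def2-SVP in the gas phase is 27.8 kcal/mol above the minimum at the reactant end of the path, with C7-C9 at 1.73 Å (bond order 0.85), C1-O2 at 1.43 Å (0.91).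

Now for the shape of the route: the path runs in one stage. Each of the two breaking bonds has its own midpoint. For one of them, C7-C9 reaches half of its change at 56% of the stretch of the path in which the bonds change. For its partner, C1-O2 reaches half of its change at 54% of that stretch.

The next thing to look for is the top. According to the calculation, the transition state lies at 73% of that stretch, and judged by how far the bond changes have come, the transition state is late. For the height of that top the calculation gives a barrier of 62.0 kcal/mol in electronic energy above the minimum at the reactant end of the path at B3LYP-D3(BJ)/def2-SVP in the gas phase. With the second method on the same geometry it comes out as a barrier of 66.8 kcal/mol in electronic energy above the minimum at the reactant end of the path at ωB97M-V/def2-TZVP//B3LYP-D3(BJ)/def2-SVP in the gas phase.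

What remains is the product end, where the formaldehyde unit and the other fragment are all that is left to look at. There the calculation finds that at 98% of the stretch of the path in which the bonds change the electronic energy at B3LYP-D3(BJ)/def2-SVP in the gas phase is 57.9 kcal/mol above the minimum at the reactant end of the path, with C7-C9 at 2.52 Å (bond order 0.09), C1-O2 at 2.43 Å (0.06).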